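Student: Which bonds change in `O=C(OC)/[CH:8]=[CH:3]/c1cc(n(nc1)Cc1ccccc1)=O.[CH:1]1[CH:7]=[CH:4]C[CH:5]=1.FC(F)(c1cc(NC(NC2CCCCC2)=S)cc(C(F)(F)F)c1)F>>[CH:1]1[C@@H:5]2C[C@@H:4]([C@H:8]([C@@H:3]2c2cnn(Cc3ccccc3)c(c2)=O)C(=O)OC)[CH:7]=1.FC(F)(F)c1cc(cc(c1)C(F)(F)F)NC(=S)NC1CCCCC1`, and what does the calculation say about them?

Tutor: C3-C5 forms, and C8-C4 forms. No bond disappears between the two sides of the drawing. On the substrate side, C8-C3 drops to a single bond. Within the cyclopentadiene, C5-C1 becomes single, C7-C4 drops to a single bond too, and C1-C7 turns into a double bond.

Now look at what sits on those atoms. C8 carries the ester group. C3 carries a six-membered ring with two neighbouring nitrogens, a ring carbonyl and a benzyl group on one nitrogen. C5 and C4 are the ends of the diene, and the methylene carbon of the cyclopentadiene links them. In the product, that carbon bridges C5 and C4. The aryl cyclohexyl thiourea, with its two trifluoromethyl groups on the aryl ring, is drawn unchanged on both sides of the arrow.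

Read left to right, the step is a Diels-Alder reaction of an unsaturated carbonyl compound with a thiourea beside it. The neural network potential OrbMol v2 yielded structures and energies. The potential mimics ωB97M-V/def2-TZVPD. Energies and geometries both include a correction from a small network taught on related steps at the potential's target DFT level.

That leaves some open questions. How long are C3-C5 and C8-C4 at the saddle point? The saddle point shows lengths of 2.20 Å for C3-C5 and 2.23 Å for C8-C4. The finished bonds come to a C3-C5 distance of 1.57 Å at the path's end and a C8-C4 distance of 1.56 Å at the end of the path.

Next come the bond orders; here, the Wiberg bond orders stem from GFN2-xTB. What do the new bonds look like at the transition state, and what do the drawn double bonds look like there? Between the partners, the computation returns C3-C5 with a bond order of 0.32 at the transition state and C8-C4 with a bond order of 0.29. Inside the substrate, the same structure has C8-C3 with a bond order of 1.43. Inside the cyclopentadiene part, it has C5-C1 with a bond order of 1.45, C1-C7 with a bond order of 1.40 and C7-C4 with a bond order of 1.46.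

What is the barrier, and what is the reaction energy? For the energies, counting starts at the path's first minimum, with gas-phase electronic energy; in that minimum the molecules form one complex. This step has a 23.5 kcal/mol barrier. For the overall change, the computation yields an energy of reaction of -19.9 kcal/mol from start to end of the path, the products staying together as one complex. One arrangement and conformer of the partners was followed, and a lower one may exist. The drawing leaves out a hydrogen bond from a hydrogen on nitrogen of the aryl cyclohexyl thiourea to a carbonyl oxygen (two bonds from C8), present at all three points. The carbonyl group on the alkene lies away from the diene (exo), and the other approach is not told here.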